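Which bonds change in `O=[c:5]1[o:2][c:4](-c2ccc(-c3cccc(C(F)(F)F)c3)o2)[n:7][s:9]1>>O=[C:5]=[O:2].FC(F)(F)c1cccc(-c2ccc([C:4]#[N+:7][S-:9])o2)c1`, and how high is the barrier of this step?

Two bonds have to be broken, C4-O2 and S9-C5, while C4-N7 and C5-O2 remain and gain bond order. As drawn, from left to right, this step is a loss of carbon dioxide from a 1,3,4-oxathiazol-2-one to a nitrile sulfide.

Start with the reactant, `O=[c:5]1[o:2][c:4](-c2ccc(-c3cccc(C(F)(F)F)c3)o2)[n:7][s:9]1`. Its five-membered ring runs from C5 to O2, on to C4, N7 and S9, and back to C5. C5 is a carbonyl carbon: it stands between O2 and S9 and carries an oxygen outside the ring. The double bond from C5 to that outer oxygen is drawn the same on both sides of the arrow. C4 stands between O2 and N7, and the ring draws C4-N7 as a double bond. C4 also carries a furan ring, joined through a carbon next to the furan oxygen. The carbon on the other side of that oxygen bears a phenyl ring, and the trifluoromethyl group stands meta on the phenyl ring. The reactant has no formal charges.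

Cutting C4-O2 and S9-C5 opens the five-membered ring at two places and splits the molecule into two fragments. One is carbon dioxide, `O=[C:5]=[O:2]`, where C5-O2 is a new double bond and C5 bears two double bonds to oxygen. The other is `FC(F)(F)c1cccc(-c2ccc([C:4]#[N+:7][S-:9])o2)c1`, where C4-N7 is a triple bond. In that fragment N7 has a formal positive charge, and S9, now bonded to N7 alone, has a formal negative charge. The furan and the phenyl ring stay on C4 as drawn.

Counted from the reactant at its lowest located minimum: electronic energies, gas phase, geometries from B3LYP-D3(BJ)/def2-SVP throughout. +1.2 kcal/mol: by so much this step's barrier moves from M06-2X/def2-TZVP, 42.7 kcal/mol, to ωB97M-V/def2-TZVP, 43.9 kcal/mol. Eight of ten of the 170 steps of its class computed alike show a move between +0.7 kcal/mol and +1.2 kcal/mol, with a median of +1.1 kcal/mol: this step lies at the upper edge of that span. Add the class's median to a barrier at M06-2X/def2-TZVP: in eight of ten or more of these steps the sum lay within 0.4 kcal/mol of the barrier at ωB97M-V/def2-TZVP; on a next step of the class allow for as much. This step's own sum, 43.8 kcal/mol, misses its barrier at ωB97M-V/def2-TZVP by 0.1 kcal/mol: within the allowance; with nothing added the two barriers lie 1.2 kcal/mol apart; this step is itself among the 170 steps counted.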